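Take the ring of six atoms that the reacting atoms form at the saddle point of the reaction `CO[c:6]1[cH:4][cH:1]o[cH:9]1.c1coc(C[CH:7]=[O:3])n1>>CO[C:6]1=[CH:4][C@H:1]2O[C@@H:9]1[C@H:7](Cc1ncco1)[O:3]2`: C9, C6, C4, C1, O3 and C7, in an exo transition state. Read the drawing with me. C6 carries the methoxy group, and C1 and C9 are the two carbons joined to the oxygen of the five-membered ring. C7 and O3 are the carbon and the oxygen of the aldehyde group, and C7 stands on a methylene linked to the second five-membered ring.

What must change on the way across? Two bonds form, C9-C7 and C1-O3. C6-C4 rises to a double bond. C9-C6 drops to a single bond, C4-C1 drops to a single bond, and C7-O3 drops to a single bond. As drawn, from left to right, this step is a hetero-Diels-Alder reaction of a diene with a heterodienophile.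

The saddle point and the minima on both sides were optimised at B3LYP-D3(BJ)/def2-SVP, and every other level you meet today is a single point on those geometries. Two questions stay open. How high is the barrier, and how far does the number differ from level to level?

Here the level is B3LYP-D3(BJ)/def2-SVP in the gas phase, energies are told in electronic energy and a barrier is measured from the separated molecules, save where something else is named. The calculation finds a barrier of 13.7 kcal/mol in electronic energy above the separated molecules at B3LYP-D3(BJ)/def2-SVP in the gas phase. The whole step carries a -2.9 kcal/mol reaction energy in electronic energy between the separate, relaxed molecules of the two sides at B3LYP-D3(BJ)/def2-SVP in the gas phase.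

Now keep the functional of that level and swap the basis set. What comes out? You get a barrier of 12.1 kcal/mol in electronic energy above the separated molecules at B3LYP-D3(BJ)/6-31G(d)//B3LYP-D3(BJ)/def2-SVP in the gas phase. Beside it stands a -5.3 kcal/mol reaction energy in electronic energy between the separate, relaxed molecules of the two sides at B3LYP-D3(BJ)/6-31G(d)//B3LYP-D3(BJ)/def2-SVP in the gas phase. With B3LYP-D3(BJ)/def2-SVP as the reference, B3LYP-D3(BJ)/6-31G(d)//B3LYP-D3(BJ)/def2-SVP gives a barrier, counted from the separated molecules, that is 1.6 kcal/mol lower, in electronic energy in the gas phase.

Next, keep the basis set of the geometry's level and swap the functional. What is the barrier now? On the same geometries you now get a barrier of 9.8 kcal/mol in electronic energy above the separated molecules at PBE0-D3(BJ)/def2-SVP//B3LYP-D3(BJ)/def2-SVP in the gas phase. The step comes with a -10.9 kcal/mol reaction energy in electronic energy between the separate, relaxed molecules of the two sides at PBE0-D3(BJ)/def2-SVP//B3LYP-D3(BJ)/def2-SVP in the gas phase. With B3LYP-D3(BJ)/def2-SVP as the reference, PBE0-D3(BJ)/def2-SVP//B3LYP-D3(BJ)/def2-SVP gives a barrier, counted from the separated molecules, that is 3.9 kcal/mol lower, in electronic energy in the gas phase.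

Then comes a level with another functional and another basis set. What do you find there? The answer is a barrier of 15.7 kcal/mol in electronic energy above the separated molecules at ωB97M-V/def2-TZVP//B3LYP-D3(BJ)/def2-SVP in the gas phase. With it goes a -7.2 kcal/mol reaction energy in electronic energy between the separate, relaxed molecules of the two sides at ωB97M-V/def2-TZVP//B3LYP-D3(BJ)/def2-SVP in the gas phase. With B3LYP-D3(BJ)/def2-SVP as the reference, ωB97M-V/def2-TZVP//B3LYP-D3(BJ)/def2-SVP gives a barrier, counted from the separated molecules, that is 2.0 kcal/mol higher, in electronic energy in the gas phase.

Two levels remain, and they share a functional while their basis sets differ. Take the one with the diffuse functions in its basis set. Here you have a barrier of 16.0 kcal/mol in electronic energy above the separated molecules at ωB97X-D/6-311+G(d,p)//B3LYP-D3(BJ)/def2-SVP in the gas phase. Its partner is a -5.0 kcal/mol reaction energy in electronic energy between the separate, relaxed molecules of the two sides at ωB97X-D/6-311+G(d,p)//B3LYP-D3(BJ)/def2-SVP in the gas phase. With B3LYP-D3(BJ)/def2-SVP as the reference, ωB97X-D/6-311+G(d,p)//B3LYP-D3(BJ)/def2-SVP gives a barrier, counted from the separated molecules, that is 2.3 kcal/mol higher, in electronic energy in the gas phase.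

And the last one? The calculation ends on a barrier of 17.9 kcal/mol in electronic energy above the separated molecules at ωB97X-D/def2-TZVP//B3LYP-D3(BJ)/def2-SVP in the gas phase. The step there has a -3.6 kcal/mol reaction energy in electronic energy between the separate, relaxed molecules of the two sides at ωB97X-D/def2-TZVP//B3LYP-D3(BJ)/def2-SVP in the gas phase. With B3LYP-D3(BJ)/def2-SVP as the reference, ωB97X-D/def2-TZVP//B3LYP-D3(BJ)/def2-SVP gives a barrier, counted from the separated molecules, that is 4.2 kcal/mol higher, in electronic energy in the gas phase.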